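`C[C:2]([CH:6]=[CH2:1])=[CH2:7].O=C[C:8](Br)=[CH2:9]`

Two bonds have to be made and none has to be broken outright: C1-C9 forms and C7-C8 forms, each joining an end carbon of one molecule to an alkene carbon of the other. The drawn double bonds shift with them: C1-C6 drops to a single bond, C2-C7 drops to a single bond, C9-C8 drops to a single bond, and C6-C2 rises to a double bond. The whole change is written `C[C:2]([CH:6]=[CH2:1])=[CH2:7].O=C[C:8](Br)=[CH2:9]>>C[C:2]1=[CH:6][CH2:1][CH2:9][C@@:8](Br)(C=O)[CH2:7]1`.

The diene is `C=CC(=C)C`, labelled `C[C:2]([CH:6]=[CH2:1])=[CH2:7]`. Its chain runs C7, C2, C6, C1: C7 and C1 are the two methylene ends, and C2 and C6 are the inner carbons. A methyl group sits on C2, and C6 carries one hydrogen.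

The other molecule, `C=C(Br)C=O`, labelled `O=C[C:8](Br)=[CH2:9]`, is an unsaturated aldehyde with its alkene between C8 and C9. C9 is a methylene end with no substituent. C8 carries a bromine atom and the formyl group, whose carbon is bonded directly to C8.

At the transition state, the reacting atoms form a ring of six atoms, on the endo path and with the diene s-cis.

The product is `CC1=CCC[C@@](Br)(C=O)C1`, labelled `C[C:2]1=[CH:6][CH2:1][CH2:9][C@@:8](Br)(C=O)[CH2:7]1`. It is a cyclohexene whose ring runs C2, C6, C1, C9, C8, C7, with its one double bond between C2 and C6. The methyl group stays on C2, which is now an alkene carbon of the ring. C1, C9 and C7 are ring methylene carbons. C8 is now a quaternary carbon with a defined configuration as drawn, bearing the bromine atom and the formyl group and bonded to C7 and C9 in the ring. One ring carbon, C7, separates C8 from the methyl-bearing C2.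

43 reactions that we have computed ourselves make up a card of this reaction's class: each, as drawn, a Diels-Alder reaction, each with a path that joins its two ends; all of them are computed here along the path that puts the dienophile's carbonyl, cyano or nitro group endo (under the diene, towards its two inner carbons) and places the carbon that bears it 1,3 to the diene's substituted carbon on the new ring, and pair a 2-substituted open-chain diene with a 1,1-disubstituted alkene. The level is ωB97M-V/def2-TZVP//B3LYP-D3(BJ)/def2-SVP in the gas phase, the energies are electronic, and a barrier counts from the separated molecules. From 14.4 kcal/mol to 19.2 kcal/mol run the middle eight tenths of the card's barriers; the median of all is 16.9 kcal/mol. As an estimate for a member left out, the median of the others has a mean absolute error of 1.6 kcal/mol; for 63% of the members it lies within two kcal/mol. For this reaction the estimate, the median of the other members, is 17.0 kcal/mol. Its calculated barrier is 15.1 kcal/mol. Against the card's middle eight tenths this barrier lies inside the span. At 1.9 kcal/mol too high, the estimate's miss is about as large as the card's mean error of 1.6 kcal/mol. At the saddle point, C1-C9 measures 1.98 Å to 2.11 Å in eight of ten of the card's reactions, 2.04 Å by the card's estimate and 2.00 Å in the calculation; C7-C8 measures 2.44 Å to 2.68 Å in eight of ten of the card's reactions, 2.54 Å by the card's estimate and 2.70 Å in the calculation. The saddle point is early, judged by how far the bond changes have come.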